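`[CH:9]#[N+:5][NH-:6].C[C:7](C)=[N:3]c1ccco1`

Five atoms make up the ring in which the bonds change: C9, N5 and N6 from one molecule, C7 and N3 from the other. The reaction as drawn is `[CH:9]#[N+:5][NH-:6].C[C:7](C)=[N:3]c1ccco1>>C[C:7]1(C)[NH:6][N:5]=[CH:9][N:3]1c1ccco1`. As drawn, from left to right, this step is a 1,3-dipolar cycloaddition of a nitrile imine to an imine.

What do the two sides of the drawing show? On the left, C9 is bonded to N5 and a hydrogen, N5 carries the positive formal charge and N6 the negative one. The other molecule has C7 double-bonded to N3, two methyl groups on C7 and a furan ring on N3. On the right, C9-N3 and N6-C7 are new bonds, and they close a five-membered ring that keeps both methyl groups on C7 and the furan ring on N3. N3-C7 drops to a single bond. C9-N5, drawn triple on the left, stands double on the right. The formal charges are gone.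

How high is the saddle point between these two sides? In what follows, the level is ωB97M-V/def2-TZVP//B3LYP-D3(BJ)/def2-SVP in the gas phase, the energies are given in electronic energy and a barrier is counted from the separated molecules, unless something else is named. The calculation finds a barrier that comes to 6.1 kcal/mol in electronic energy above the separated molecules at ωB97M-V/def2-TZVP//B3LYP-D3(BJ)/def2-SVP in the gas phase.

From where is that count made? The separated molecules are one starting point. The complex of the two partners is a second. That second zero brings a barrier that comes to 11.1 kcal/mol in electronic energy above the complex of the two partners at ωB97M-V/def2-TZVP//B3LYP-D3(BJ)/def2-SVP in the gas phase.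

How far apart do the two zeros lie on the method that optimised the structures? Counted from the complex of the two partners the barrier in electronic energy at B3LYP-D3(BJ)/def2-SVP in the gas phase is 7.0 kcal/mol higher than counted from the separated molecules. One caution: in a basis of this size each partner borrows the other's basis functions once the two are close, which lowers the complex and the transition state by a few kcal/mol against the separated molecules (basis-set superposition).

How far does the barrier move when other methods supply the energies on the same structures? The barrier in electronic energy above the separated molecules in the gas phase, always with the saddle point and the minima on both sides as optimised at B3LYP-D3(BJ)/def2-SVP, comes to 4.9 kcal/mol at B3LYP-D3(BJ)/def2-SVP, 10.5 kcal/mol at B3LYP/6-31G(d), 4.3 kcal/mol at PBE0-D3(BJ)/def2-SVP, 7.9 kcal/mol at ωB97X-D/def2-TZVP and 6.1 kcal/mol at ωB97M-V/def2-TZVP.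

What does each shift come to? First, set against B3LYP-D3(BJ)/def2-SVP, B3LYP/6-31G(d)//B3LYP-D3(BJ)/def2-SVP raises the barrier, counted from the separated molecules, by 5.6 kcal/mol; both barriers are in electronic energy in the gas phase. Second, set against B3LYP-D3(BJ)/def2-SVP, PBE0-D3(BJ)/def2-SVP//B3LYP-D3(BJ)/def2-SVP moves the barrier, counted from the separated molecules, by 0.6 kcal/mol: the two values count as about the same; both barriers are in electronic energy in the gas phase. Third, set against B3LYP-D3(BJ)/def2-SVP, ωB97X-D/def2-TZVP//B3LYP-D3(BJ)/def2-SVP raises the barrier, counted from the separated molecules, by 3.0 kcal/mol; both barriers are in electronic energy in the gas phase.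

Where does the step lead once the new ring stands? The ring closes with a reaction energy that comes to -57.5 kcal/mol in electronic energy between the minima at the two ends of the path at ωB97M-V/def2-TZVP//B3LYP-D3(BJ)/def2-SVP in the gas phase. The step also carries a reaction energy that comes to -49.0 kcal/mol in electronic energy between the minima at the two ends of the path at B3LYP-D3(BJ)/def2-SVP in the gas phase.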